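At first sight of the two structures the forecaster thought of one closed ring of four atoms. The reaction as drawn is `C[C:5](N)=[CH2:6].[H]/N=[C:4](/C)[O:2]C>>[H]/N=[C:4](/C)[C:5](C)(N)[CH2:6][O:2]C`. Partner A is `[H]/N=[C:4](/C)[O:2]C`, which bears O2 and C4, and partner B is `[CH2:6]=[C:5](C)N`, which bears C5 and C6.

What has to change? C4 carries a methyl group, a doubly bonded nitrogen and the methoxy oxygen O2. C5 carries a methyl group and an amino group, and a double bond joins it to the methylene end C6. Between the two sides of the arrow, C4-C5 and O2-C6 are new bonds, C4-O2 is lost and C5-C6 drops to a single bond. Two bonds form and one breaks, and the methoxy group moves from C4 to C6.

How hard should this be? The forecaster pictured O2 passing from C4 to C6 in one event with C4 bonding to C5. The forecaster judged that a ring of this kind would be awkward in its geometry and unfavourable for the orbitals. It expected the barrier to pay for that. The forecaster reasoned that the amino group would push electron density into the double bond, but mistakenly took this to make C5 nucleophilic, whereas in an enamine the nucleophilic carbon is the far one, here C6. It thought the nitrogen on C4 would make C4 electrophilic. On the forecaster's reasoning, that supposed polar match should help somewhat, and it should keep the barrier under that of an alkene with no such groups. The forecaster judged that the methyl groups on C4 and C5 would add to the barrier again.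

Where on the path should the transition state stand? The forecaster reasoned that the step would give up a carbon-carbon pi bond and a carbon-oxygen sigma bond for a carbon-carbon sigma bond and a new carbon-oxygen bond. It expected a moderately exothermic step, and it expected a transition state midway between the ends. The forecaster concluded with a length for the forming C4-C5 bond, a length for the stretched C4-O2 bond and a figure for the barrier.

Now the geometry of the carbon-carbon contact. Set against a C4-C5 distance of 1.54 Å at the product end of the path, the optimised structure has a C4-C5 distance of 2.02 Å at the transition state. The forecast of 2.10 Å for C4-C5 came out 0.08 Å too long, which counts as a hit.

What of the bond that breaks? Beside a C4-O2 distance of 1.36 Å at the reactant end of the path, the computed transition state has a C4-O2 distance of 1.67 Å at the transition state. The forecast of 1.92 Å for C4-O2 came out 0.25 Å too long.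

The oxygen's new partner comes next. The same geometry holds an O2-C6 distance of 1.83 Å, set beside an O2-C6 distance of 1.40 Å at the product end of the path. O2-C6 at the transition state, 1.83 Å, is longer than C4-O2, 1.67 Å.

Next come the bonds in electronic terms. Bond orders are Wiberg bond orders in the IAO basis and charges are IAO charges, at B3LYP-D3(BJ)/def2-SVP. The transition state carries a bond order of 0.44 for C4-C5 at the transition state, a bond order of 0.47 for O2-C6 and a bond order of 0.59 for C4-O2. The double bond of the drawing stands at a bond order of 1.27 for C5-C6. Of the two contacts that form, the bond order of C4-C5 at the transition state, 0.44, and that of O2-C6, 0.47, are about the same. C4-C5 stands at 46% of its change in bond order at the transition state, O2-C6 stands at 48% of its change in bond order, and C4-O2 stands at 44% of its change in bond order. On average the three forming and breaking bonds stand at 46% of their change in bond order, with a synchronicity of 0.98 at the transition state. The blind forecast that the transition state would be central holds: the transition state is central.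

And the path as a whole? Along the path the bonds change in one stage. For the two contacts of the oxygen, at the transition state, O2-C6 and C4-O2 are about equally far along.

Which atoms move in crossing the top? The motion at the transition state comes with a single imaginary frequency of 715i cm-1. C4-C5 makes up 38% of the stretching of the three forming and breaking bonds in the imaginary mode, O2-C6 makes up 40% of the stretching of the three forming and breaking bonds in the imaginary mode, and C4-O2 makes up 22% of the stretching of the three forming and breaking bonds in the imaginary mode.

How high is the climb? Barriers are counted from the separated molecules; unless something else is named they are given in electronic energy, in the gas phase, at ωB97M-V/def2-TZVP//B3LYP-D3(BJ)/def2-SVP. Reshaping the two molecules is one cost to look at: the electronic distortion energy of partner B at B3LYP-D3(BJ)/def2-SVP in the gas phase, 23.0 kcal/mol, is smaller than that of partner A, 44.4 kcal/mol. The 44.4 kcal/mol of electronic energy to distort partner A, the 23.0 kcal/mol of electronic energy to distort partner B and the electronic interaction energy of 0.6 kcal/mol between them add up to the barrier of 68.0 kcal/mol in electronic energy above the separated molecules at B3LYP-D3(BJ)/def2-SVP in the gas phase. For the same transition state the calculation arrives at a barrier of 73.8 kcal/mol in electronic energy above the separated molecules at ωB97M-V/def2-TZVP//B3LYP-D3(BJ)/def2-SVP in the gas phase. The blind forecast of 40.0 kcal/mol for the barrier in electronic energy above the separated molecules at ωB97M-V/def2-TZVP//B3LYP-D3(BJ)/def2-SVP in the gas phase came out 33.8 kcal/mol too low.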